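In `C/[CH:4]=[NH+:1]/[C-:5]=[CH:2]\[CH3:8]>>C[CH:4]([NH:1][C:5]#[CH:2])[CH3:8]`, the methyl carbon C8 sits on C2, which also carries one hydrogen and a double bond to C5. C5 bears the formal negative charge and is joined to N1. N1 bears the formal positive charge and one hydrogen, and it is double-bonded to C4. C4 carries a hydrogen and a second methyl group.

Which bonds must change? C4-C8 forms and C8-C2 breaks, so the methyl group C8 moves from C2 to C4. C5-C2 rises to a triple bond, and C4-N1 drops to a single bond. The product as drawn carries no formal charges.

How costly should this shift be? The forecaster reasoned that the methyl group would have no lone pair or pi system to help it bridge C2 and C4, so the shift should be costly. It argued that the charged reactant should pull the other way. It reasoned that a neutral product with a strong triple bond would make the step strongly downhill and would lower the barrier. The forecaster concluded that the two effects would partly offset each other.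

Bond progress needs a yardstick: by bond order is meant the Wiberg bond order in the IAO basis, by charge the IAO charge, at B3LYP-D3(BJ)/def2-SVP.

What should the saddle point look like? The forecaster pictured both partial bonds to C8 as long. It expected an early transition state, with C8-C2 somewhat shorter than C4-C8. The forecaster reasoned that C8-C2 would also be further along than C4-C8 in bond order.

What does the optimised structure show? It has a single imaginary frequency of 711i cm-1 and 2.21 Å for C4-C8 and 2.11 Å for C8-C2 at the transition state. For the forming bond, the forecast of 2.20 Å for C4-C8 was 0.01 Å too short, which counts as a hit. The forecast of 2.05 Å for C8-C2 was 0.06 Å too short, which counts as a hit.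

How far has each bond come? C4-C8 stands at 44% of its change in bond order, and C8-C2 stands at 54% of its change in bond order. The blind forecast that C8-C2 would be further along than C4-C8 at the transition state has the numbers leaning in its favour: they put C8-C2 ahead, though not by enough on every measure for a firm call. Along the chain, the saddle point has a bond order of 2.31 for C5-C2 at the transition state and a bond order of 1.28 for C4-N1.

Where does it lie between reactant and product? On average the two forming and breaking bonds stand at 49% of their change in bond order. The saddle point is central, and along the path the bonds change in one stage.

What happens to the charge on the migrating carbon? The path starts from C8 with a charge of -0.39 e at the reactant end of the path and reaches C8 with a charge of -0.49 e at the transition state.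

How high is the climb? Barriers are counted from the minimum at the reactant end of the path; unless something else is named they are given in electronic energy, in the gas phase, at ωB97M-V/def2-TZVP//B3LYP-D3(BJ)/def2-SVP. The calculation gives a barrier in electronic energy above the minimum at the reactant end of the path at ωB97M-V/def2-TZVP//B3LYP-D3(BJ)/def2-SVP in the gas phase that comes to 56.9 kcal/mol. The blind forecast of 36.0 kcal/mol for the barrier in electronic energy above the minimum at the reactant end of the path at ωB97M-V/def2-TZVP//B3LYP-D3(BJ)/def2-SVP in the gas phase was 20.9 kcal/mol too low.

Where does the step end? It closes with a reaction energy in electronic energy between the minima at the two ends of the path at ωB97M-V/def2-TZVP//B3LYP-D3(BJ)/def2-SVP in the gas phase that comes to -32.7 kcal/mol.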